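Start with what the drawing allows, and take the rest on trust from nobody. The reaction as drawn is `O=[C:3]=[CH:6]/[CH:4]=[CH:5]\[CH:7]=[CH:9]\c1ccoc1>>O=[C:3]1[CH:6]=[CH:4][CH:5]=[CH:7][C@H:9]1c1ccoc1`. C3 is the ketene carbon: it holds the oxygen, is doubly bonded to C6 and carries no hydrogen. C6 carries one hydrogen, and so do C4, C5 and C7 along the chain. C9, at the other end of that chain, sits next to C7 and carries one hydrogen and a furan ring, joined through a ring carbon that has no bond to the ring oxygen. As drawn, from left to right, this step is a six-electron ring closure of a dienylketene to a cyclohexa-2,4-dienone.

Now compare the two sides atom by atom. C3-C9 is the new bond. The ring of the product as drawn has six carbon atoms. Read around it from C3: C6, C4, C5, C7, C9, and back to C3. The oxygen stays doubly bonded to C3 on both sides of the arrow, and C9 keeps its hydrogen and the furan ring and is the one stereocentre drawn. C6-C4 and C5-C7 each rise to a double bond, while C3-C6, C4-C5 and C7-C9 each drop to a single bond. Nothing in the drawing breaks.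

That is bookkeeping, and bookkeeping carries no numbers. The height of the climb, the place of the transition state and the distance between C3 and C9 along the way all stay open, and each has to be asked for separately.

The level is B3LYP-D3(BJ)/def2-SVP in the gas phase and the energies are given in electronic energy, unless something else is named; a barrier is counted from the minimum at the reactant end of the path. The bond orders are of Wiberg's kind, in the IAO basis.

What do C3 and C9 show at a point near the start of the stretch? At 3% of the stretch of the path in which the bonds change the electronic energy at B3LYP-D3(BJ)/def2-SVP in the gas phase is 3.0 kcal/mol above the minimum at the reactant end of the path, with C3-C9 at 2.55 Å (bond order 0.08).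

Where along the stretch does the transition state stand? The transition state comes at 40% of the stretch of the path in which the bonds change.

How high is it? The climb comes out as a barrier in electronic energy above the minimum at the reactant end of the path at B3LYP-D3(BJ)/def2-SVP in the gas phase that comes to 6.5 kcal/mol. Right beside it stands a barrier in electronic energy above the minimum at the reactant end of the path at ωB97M-V/def2-TZVP//B3LYP-D3(BJ)/def2-SVP in the gas phase that comes to 10.0 kcal/mol.

And is that saddle point to be called early or late? Judged by how far the bond changes have come, the transition state is early.

Is there a resting place on the way from the ketene to the ring? The path has a single stage.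

Back to C3-C9, the one new bond: what do its length and its order show at the next point worth checking? At 49% of the stretch of the path in which the bonds change the electronic energy at B3LYP-D3(BJ)/def2-SVP in the gas phase is 5.8 kcal/mol above the minimum at the reactant end of the path, with C3-C9 at 2.11 Å (bond order 0.40). At 49% of that stretch the path is not yet at its end: the energy there lies 27.1 kcal/mol above the minimum at the product end of the path. The step comes with a reaction energy in electronic energy between the minima at the two ends of the path at B3LYP-D3(BJ)/def2-SVP in the gas phase that comes to -21.3 kcal/mol.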